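Read the drawing of the step: `COC(=O)C[N+:6](=[CH2:8])[O-:1].C/[CH:7]=[CH:9]/CO>>COC(=O)C[N:6]1[CH2:8][C@@H:9](CO)[C@H:7](C)[O:1]1`. On the left, C8 is a methylene end joined to N6, and N6 also bears O1 and a side chain that ends in a methyl ester. N6 carries a formal positive charge and O1 a formal negative charge. In the alkene, C7 bears a methyl group and C9 bears a hydroxymethyl group, and the two groups are drawn trans across the double bond.

The step drawn here, read from left to right, is a 1,3-dipolar cycloaddition of a nitrone to an alkene.

The new bond C8-C9 joins the methylene end to the carbon with the hydroxymethyl group. The new bond O1-C7 joins the oxygen to the carbon with the methyl group. C8-N6 drops to a single bond, and C9-C7 drops to a single bond. The product holds a five-membered ring with the nitrogen and the oxygen side by side in it, and the side chain with the ester group stays on the nitrogen. C7 and C9 are stereocentres in the product as drawn. The path followed here is the endo one.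

To follow the path, two things need saying about the numbers. For the bonds, the charges are IAO charges and the bond orders are of Wiberg's kind, in the IAO basis. For the energies, unless something else is named, barriers are counted from the complex of the two partners and given in electronic energy, in the gas phase, at B3LYP-D3(BJ)/def2-SVP.

How far apart are C8 and C9, and O1 and C7, on the way up to the saddle point? 25% of the way along the stretch of the path in which the bonds change, the electronic energy at B3LYP-D3(BJ)/def2-SVP in the gas phase lies 15.8 kcal/mol above the complex of the two partners; C8-C9 measures 2.46 Å (bond order 0.14), O1-C7 measures 2.36 Å (0.14).

Where does the transition state lie? The transition state is reached at 47% of the stretch of the path in which the bonds change.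

How high is the barrier? The calculation gives a barrier of 19.8 kcal/mol in electronic energy above the complex of the two partners at B3LYP-D3(BJ)/def2-SVP in the gas phase. Right beside it stands a barrier of 21.4 kcal/mol in electronic energy above the complex of the two partners at ωB97M-V/def2-TZVP//B3LYP-D3(BJ)/def2-SVP in the gas phase.

Does the transition state count as early or as late? At the transition state the two forming bonds stand, on average, at 37% of their change in bond order; under 40% counts as early and over 60% as late, so it is early; the per cent of the stretch measures something else, the place on the way.

The path runs in one stage.

How do the pairs C8 and C9, and O1 and C7, stand on the way down from the saddle point? 74% of the way along the stretch of the path in which the bonds change, the electronic energy at B3LYP-D3(BJ)/def2-SVP in the gas phase lies 8.4 kcal/mol above the complex of the two partners; C8-C9 measures 1.82 Å (bond order 0.78), O1-C7 measures 1.90 Å (0.63).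

At 74% of that stretch the path is not yet at its end: the energy there lies 29.4 kcal/mol above the minimum at the product end of the path. The calculation finds a reaction energy of -21.0 kcal/mol in electronic energy between the minima at the two ends of the path at B3LYP-D3(BJ)/def2-SVP in the gas phase.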